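`COC(OC)[C:9]1([C:4](=O)[N:7]=[N+:1]=[N-:5])CC1`

C9 in `COC(OC)[C:9]1([C:4](=O)[N:7]=[N+:1]=[N-:5])CC1` has four carbon neighbours and no hydrogen: two ring methylene carbons, the carbon of the dimethoxymethyl group, and the carbonyl carbon C4. The dimethoxymethyl carbon holds one hydrogen and two methoxy groups, and it is bonded directly to C9. The ring itself is a cyclopropane, three carbons in all. C4 has three neighbours: its oxygen by a double bond, C9 by a single bond, and N7 by a single bond. From N7 runs a chain of three nitrogens, N7, N1, N5, with double bonds along it as drawn. N1 carries a positive formal charge and N5 a negative one, and N7 carries none.

Now the change itself, one molecule going to two: `COC(OC)[C:9]1([C:4](=O)[N:7]=[N+:1]=[N-:5])CC1>>COC(OC)[C:9]1([N:7]=[C:4]=O)CC1.[N:1]#[N:5]`. C9-C4 breaks and N7-N1 breaks, and in the same step the new bond C9-N7 forms. C4-N7 rises to a double bond, and N1-N5 rises to a triple bond. N1 and N5 leave as dinitrogen, `N#N`, and both formal charges are gone from the drawing.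

What remains is `COC(OC)[C:9]1([N:7]=[C:4]=O)CC1`. Reading outward from the ring, the chain is now C9, N7, C4, oxygen: an isocyanate group on the ring carbon, with the nitrogen where the carbonyl carbon used to be attached. The oxygen is still on C4. The two ring methylene carbons are still on C9, so the cyclopropane comes through as drawn. The dimethoxymethyl group is also still on C9, with its hydrogen and both methoxy groups in place. Every atom of the starting azide is accounted for in the two products.

A card of this reaction's class is counted over 58 reactions that we have computed ourselves, each with a path that joins its two ends; each is, as drawn, a Curtius rearrangement; all of them start from an acyl azide in which a tertiary carbon shifts (Curtius). At ωB97M-V/def2-TZVP//B3LYP-D3(BJ)/def2-SVP in the gas phase, all energies are electronic; a barrier counts from the minimum at the reactant end of the path. Eight of ten barriers of the card lie between 28.1 kcal/mol and 31.1 kcal/mol; the median is 29.3 kcal/mol. With each member left out in turn, the median of the others misses its barrier by 1.0 kcal/mol on the mean and comes within two kcal/mol for 95% of them. Made without this reaction, the estimate is 29.3 kcal/mol. The calculation gives a barrier of 30.1 kcal/mol. Against the card's middle eight tenths this barrier lies inside the span. At 0.8 kcal/mol too low, the estimate's miss is about as large as the card's mean error of 1.0 kcal/mol. At the saddle point, for C9-N7 the card's middle eight tenths run from 2.16 Å to 2.27 Å, the card's estimate is 2.23 Å, the calculated length 2.14 Å; for C9-C4 the card's middle eight tenths run from 1.57 Å to 1.67 Å, the card's estimate is 1.63 Å, the calculated length 1.58 Å; for N7-N1 the card's middle eight tenths run from 1.77 Å to 1.81 Å, the card's estimate is 1.79 Å, the calculated length 1.79 Å. Judged by how far the bond changes have come, the transition state is early.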